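Start with what sits on the reacting atoms in `CCC/[N:5]=[CH:7]/[N:2](C)[C:8](C)=O>>CCC[N:5](/[CH:7]=[N:2]/C)[C:8](C)=O`: a propyl group on N5, a single hydrogen on C7, and on N2 a methyl group beside the acetyl group, whose carbonyl carbon is C8. The step drawn here, read from left to right, is a 1,3-shift of an acyl group between the two nitrogens of an amidine.

The reactant is built around a chain of three atoms, N5, C7 and N2, with C7 in the middle. N5 is joined to C7 by a double bond and has the propyl group as its one other neighbour. N2 is joined to C7 by a single bond and has three neighbours in all: C7, the carbon of its methyl group, and C8. C8 bears a methyl group and a doubly bonded oxygen, and the step leaves both of these in place. The propyl chain on N5, the methyl group on N2 and the hydrogen on C7 also stay where they are.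

Four bonds change, among four atoms: N5, C7, N2 and C8. C8-N2 breaks. C8-N5 forms. N2-C7 rises to a double bond. C7-N5 drops to a single bond. No bond to hydrogen, no bond to oxygen and no carbon-carbon bond changes. One molecule goes in and one comes out, with the same atoms, and nothing is taken up or given off.

In the product the acetyl group stands on N5, which now bears the propyl group, the acetyl group and C7 through three single bonds. N2 now bears its methyl group and a double bond to C7, and C7 keeps its hydrogen.

Both barriers count from the reactant at its lowest located minimum, at B3LYP-D3(BJ)/def2-SVP, with geometries and harmonic frequencies of that level, as an ideal gas at 298.15 K and 1 atm; in this class one molecule passes through the saddle point. A Gibbs free energy of activation adds to the electronic barrier the changes in zero-point energy, thermal enthalpy and, times minus the temperature, entropy. 39.5 kcal/mol in electronic energy, 38.3 kcal/mol in free energy: a correction of -1.2 kcal/mol. 59 reactions of the class are counted: their median correction is -1.3 kcal/mol, and four of five run from -2.1 kcal/mol to -0.5 kcal/mol; here it lies inside that range. For a further reaction of the class: its electronic barrier less 1.3 kcal/mol, margin 0.8 kcal/mol: enough in at least four of five counted reactions. For this reaction the median correction gives 38.2 kcal/mol, the computed barrier 38.3 kcal/mol: a gap of 0.1 kcal/mol, inside the margin.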